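Note to self: start with the groups on the reacting atoms in `CCO/[CH:3]=[CH:5]/[O:2][CH2:6]/[CH:4]=[CH:7]\C>>CCO[C@@H:3]([C@@H:7](C)[CH:4]=[CH2:6])[CH:5]=[O:2]`. C3 carries the ethoxy group and one hydrogen. C5, its double-bond partner, carries one hydrogen and O2, the ether oxygen. O2 links over to C6, a methylene carbon, and C6 is attached to C4. C4 carries one hydrogen and is double-bonded to C7, and C7 carries the methyl group and one hydrogen. Read along the chain, the six reacting atoms run C3, C5, O2, C6, C4, C7, with a double bond at each end and the single bond O2-C6 in the middle. As drawn, the ethoxy group and O2 stand trans across the C3-C5 double bond, and C6 and the methyl group stand cis across the C4-C7 double bond.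

Now the product side. C3 and C7 are joined in the product, so C3-C7 forms. O2 is attached to C5 alone, so O2-C6 breaks. C5 is now an aldehyde carbon: C5-O2 rises to a double bond and C3-C5 drops to a single bond. At the other end of the chain, C6-C4 rises to a double bond and C4-C7 drops to a single bond, which leaves C4 and C6 as a vinyl group on C7. Net bookkeeping: one carbon-oxygen single bond is traded for one carbon-carbon single bond, and each double bond moves one position along the chain. C3 and C7 are both stereocentres in the product as drawn. At the saddle point, the calculation has the reacting atoms in a ring of six atoms, a chair.

How high is that saddle point?

Each number in a solvent rests on single points at the gas-phase geometries, in electronic energy at B3LYP-D3(BJ)/def2-SVP, and is set against the gas phase; the barrier is counted from the minimum at the reactant end of the path; up to 0.5 kcal/mol counts as about the same.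

The calculation gives this rearrangement a barrier of 20.5 kcal/mol in the gas phase.

In acetonitrile the conductor-like model lowers the barrier by 1.0 kcal/mol and SMD lowers it by 0.6 kcal/mol.

In toluene the conductor-like model lowers the barrier by 0.5 kcal/mol and SMD lowers it by 0.2 kcal/mol: both count as about the same as in the gas phase.

In the conductor-like model the barrier comes out about the same in acetonitrile and in toluene: 0.5 kcal/mol apart.

Charges are IAO charges.

The labelled atoms are the six chain atoms as drawn, C3, C5, O2, C6, C4 and C7, and at them C3-C7 forms, O2-C6 breaks, C5-O2 and C6-C4 rise to double bonds, and C3-C5 and C4-C7 drop to single bonds.

The labelled atoms bear 0.27 e more charge, whatever its sign, at the transition state than at the reactant end of the path.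

Of every 100 steps computed alike whose labelled atoms bear over 0.10 e more charge, signs aside, at the transition state, acetonitrile in the conductor-like model lowers the barrier in 64, leaves it about the same in 20 and raises it in 16: this step is one of the 64 with the lower barrier; in SMD acetonitrile lowers this step's barrier.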